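`Cl[c:3]1o[cH:4][cH:1][cH:5]1.O=C(C(F)(F)F)[CH:7]=[CH2:6]`

I start with the ring in which the bonds change: at the saddle point the reacting atoms C3, C5, C1, C4, C7 and C6 close a ring of six. I want to see where those atoms come from.

The first molecule is `Cl[c:3]1o[cH:4][cH:1][cH:5]1`. It is a five-membered ring with one oxygen. C3 carries the chlorine and sits next to that oxygen. C4 sits on the oxygen's other side. C5 and C1 lie between them. The second molecule is `O=C(C(F)(F)F)[CH:7]=[CH2:6]`. C6 is the methylene end. C7 carries the carbonyl group, and behind the carbonyl stands the trifluoromethyl group.

Now the product, `O=C(C(F)(F)F)[C@H:7]1[C@@H:4]2O[C@@:3](Cl)([CH:5]=[CH:1]2)[CH2:6]1`. C3-C6 forms. C4-C7 forms. That is two new bonds. C3-C5 drops to a single bond, and C1-C4 drops to a single bond. C5-C1 rises to a double bond. C6-C7 drops to a single bond. The oxygen stays bonded to C3 and C4 and now bridges them. So the methylene end goes to the carbon with the chlorine, and the carbon next to the carbonyl goes to C4. The calculation has this saddle point as endo, with the enone s-cis.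

The geometries, saddle point and minima alike, were optimised at B3LYP-D3(BJ)/def2-SVP. The other levels are single points on those structures. What is open? How high is the barrier at the geometry's own level? What do the other levels make of the same structures? How many kcal/mol lie between them?

One convention before any number: energies are given in electronic energy at B3LYP-D3(BJ)/def2-SVP in the gas phase, unless something else is named, and a barrier is counted from the separated molecules.

I take the geometry's own level at the start and then the rest. As computed, the barrier in electronic energy above the separated molecules in the gas phase, always with the saddle point and the minima on both sides as optimised at B3LYP-D3(BJ)/def2-SVP, comes to 7.7 kcal/mol at B3LYP-D3(BJ)/def2-SVP, 7.0 kcal/mol at B3LYP-D3(BJ)/6-31G(d) and 15.2 kcal/mol at ωB97X-D/def2-TZVP.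

The reaction energies get their own look. The geometry's own level gives a -13.5 kcal/mol reaction energy in electronic energy between the separate, relaxed molecules of the two sides at B3LYP-D3(BJ)/def2-SVP in the gas phase. With the other basis set I find a -15.8 kcal/mol reaction energy in electronic energy between the separate, relaxed molecules of the two sides at B3LYP-D3(BJ)/6-31G(d)//B3LYP-D3(BJ)/def2-SVP in the gas phase. The remaining level yields a -14.0 kcal/mol reaction energy in electronic energy between the separate, relaxed molecules of the two sides at ωB97X-D/def2-TZVP//B3LYP-D3(BJ)/def2-SVP in the gas phase.

Now the shifts, in the same order of levels. For the barrier, set against B3LYP-D3(BJ)/def2-SVP, B3LYP-D3(BJ)/6-31G(d)//B3LYP-D3(BJ)/def2-SVP moves the barrier, counted from the separated molecules, by 0.6 kcal/mol, which counts as about the same, both in electronic energy in the gas phase. Then the remaining level: set against B3LYP-D3(BJ)/def2-SVP, ωB97X-D/def2-TZVP//B3LYP-D3(BJ)/def2-SVP raises the barrier, counted from the separated molecules, by 7.5 kcal/mol, both in electronic energy in the gas phase.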